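Bonds to track in `O=[C:2]1[CH:7]=[CH:5][C@H:6]1C1OCCO1>>O=[C:2]=[CH:7]/[CH:5]=[CH:6]\C1OCCO1`: C2-C6 breaks, C2-C7 rises to a double bond, C5-C6 rises to a double bond, and C7-C5 drops to a single bond. No pair of atoms that starts unbonded ends up bonded.

Reading the left side for later: a four-membered ring of C2, C7, C5 and C6, with the carbonyl oxygen on C2, a double bond between C7 and C5, and on C6 a five-membered ring holding two oxygens. C6 is a drawn stereocentre there. On the right side the four carbons make an open chain, C2 carries its oxygen and a double bond to C7, and C6 is a doubly bonded carbon that keeps the five-membered ring, which is drawn alike on both sides.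

As drawn, from left to right, this step is an electrocyclic ring opening of a cyclobutenone to a vinylketene.

Questions to keep open: How high is the barrier for this step? From which point is that height counted, and does the number move with that point? With the structures held fixed, how does the number read level by level? And where does the step end in energy?

Convention for everything below: read every energy as electronic energy at ωB97M-V/def2-TZVP on geometries from B3LYP-D3(BJ)/def2-SVP in the gas phase unless the sentence names something else, and every barrier as measured from the reactant at its lowest located minimum.

Breaking open the ring costs a 30.8 kcal/mol barrier at ωB97M-V/def2-TZVP//B3LYP-D3(BJ)/def2-SVP in the gas phase, in electronic energy, above the reactant at its lowest located minimum.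

The path has a reactant end too, and its minimum is a starting point of its own. The same saddle point carries a 30.5 kcal/mol barrier at ωB97M-V/def2-TZVP//B3LYP-D3(BJ)/def2-SVP in the gas phase, in electronic energy, above the minimum at the reactant end of the path.

Now the level of theory. Level after level on the same structures (the saddle point and the minima on both sides, from B3LYP-D3(BJ)/def2-SVP), the barrier in electronic energy above the reactant at its lowest located minimum in the gas phase reads 27.9 kcal/mol at B3LYP-D3(BJ)/def2-SVP, 29.1 kcal/mol at B3LYP/6-31G(d), 31.6 kcal/mol at M06-2X/6-31G(d), 30.7 kcal/mol at PBE0-D3(BJ)/def2-SVP and 30.8 kcal/mol at ωB97M-V/def2-TZVP.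

For my notes I also want each shift against the level that made the geometries, one at a time. From B3LYP-D3(BJ)/def2-SVP to B3LYP/6-31G(d)//B3LYP-D3(BJ)/def2-SVP the barrier, counted from the reactant at its lowest located minimum, rises by 1.2 kcal/mol; both barriers are in electronic energy in the gas phase. Next in line, from B3LYP-D3(BJ)/def2-SVP to M06-2X/6-31G(d)//B3LYP-D3(BJ)/def2-SVP the barrier, counted from the reactant at its lowest located minimum, rises by 3.7 kcal/mol; both barriers are in electronic energy in the gas phase. Then comes the third: from B3LYP-D3(BJ)/def2-SVP to PBE0-D3(BJ)/def2-SVP//B3LYP-D3(BJ)/def2-SVP the barrier, counted from the reactant at its lowest located minimum, rises by 2.8 kcal/mol; both barriers are in electronic energy in the gas phase.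

Last question, the end of the step. The step has a -1.5 kcal/mol reaction energy at ωB97M-V/def2-TZVP//B3LYP-D3(BJ)/def2-SVP in the gas phase, in electronic energy, between the minima at the two ends of the path. It also has a -6.0 kcal/mol reaction energy at B3LYP-D3(BJ)/def2-SVP in the gas phase, in electronic energy, between the minima at the two ends of the path.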